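`CC[C:5]#[N+:4][CH2-:7].Cl[C:8]#[CH:9]>>CC[C:5]1=[N:4][CH2:7][C:8](Cl)=[CH:9]1`

`CC[C:5]#[N+:4][CH2-:7].c1ccc([C:8]#[CH:9])nc1>>CC[C:5]1=[N:4][CH2:7][C:8](c2ccccn2)=[CH:9]1`

One class holds both reactions shown: taken from left to right as drawn, either one is a 1,3-dipolar cycloaddition of a nitrile ylide to an alkyne.

The chloro member and the 2-pyridyl member differ in the group on C8: a chlorine atom in the chloro member, and in the 2-pyridyl member a 2-pyridyl ring, bonded through the ring carbon next to its nitrogen. The left-hand side of each reaction holds two molecules. One, in both members, is the nitrile ylide, with an ethyl group on C5, a carbon-nitrogen triple bond, and a methylene end, C7, on N4. The other is a terminal alkyne, with hydrogen on C9 and the group on C8. The right-hand side of each reaction is a single molecule, a five-membered ring with one nitrogen atom in it. Two new bonds form, C5-C9 and C7-C8, and they close the ring. No pair of atoms loses its bond outright. C9-C8 is a triple bond on the left-hand side and a double bond on the right-hand side, and the carbon-nitrogen triple bond stands as a double bond in the ring. The formal charges on N4 and C7 are gone. The group is bonded to C8 on both sides, directly on an atom whose bonds change: on the left-hand side at an alkyne carbon, on the right-hand side at the ring carbon between C7 and C9.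

A reaction energy is, for both members, the difference between the separate, relaxed molecules of the two sides, left-hand side subtracted from right-hand side; two reaction energies within 1.0 kcal/mol of each other are too close to call; otherwise the more negative one is named as the lower; the level B3LYP-D3(BJ)/def2-SVP and the gas phase are common to the four reaction energies; the same structures, optimised at B3LYP-D3(BJ)/def2-SVP, are used for both kinds of energy, and the harmonic frequencies come from that level; zero-point correction means adding, for each molecule, the energy that its harmonic vibrations keep at absolute zero.

The reaction energies in electronic energy are -101.1 kcal/mol (the chloro member) and -98.3 kcal/mol (the 2-pyridyl member); the two differ by 2.8 kcal/mol, with the chloro member the lower.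

In the zero-point-corrected energy, -95.6 kcal/mol is computed as the reaction energy of the chloro member, -92.7 kcal/mol as that of the 2-pyridyl member; the difference comes to 2.9 kcal/mol, and the lower value belongs to the chloro member.

The difference, the 2-pyridyl member's reaction energy less the chloro member's, is itself a reaction energy: that of a formal exchange, the 2-pyridyl member's reaction run forwards and the chloro member's run backwards.

On going from electronic energy to the zero-point-corrected energy the reaction energy of the chloro member shifts by +5.5 kcal/mol, the one of the 2-pyridyl member by +5.6 kcal/mol; that takes the difference from +2.8 kcal/mol to +2.9 kcal/mol: a change of 0.1 kcal/mol.

In this class, where 330 pairs of 305 reactions are counted, by size, reaction energies shift by 5.7 kcal/mol in the median and differences change by 0.1 kcal/mol; eight in ten differences change by no more than 0.5 kcal/mol; ranking is possible in electronic energy for 193 pairs: in the zero-point-corrected energy the ranking comes out the same in 187, opposite in none, too close to call in 6; the pairs counted for the class include this pair.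

Looking ahead to the next pair of this class, the difference in electronic energy is kept as the estimate in the zero-point-corrected energy, with 0.5 kcal/mol either way covering eight cases out of ten; in 187 of the 193 ranked pairs the lower member stays the same; for a single reaction energy the median shift is 5.7 kcal/mol: at least twice a difference's 0.1 kcal/mol; whether the harmonic treatment is right in itself, these counts do not say.

This pair: a change of 0.1 kcal/mol in the difference, within the 0.5 kcal/mol that covers eight pairs in ten; and the chloro member keeps the lower reaction energy from electronic energy to the zero-point-corrected energy.

How often such an estimate holds was counted on some computed cases of the class; for further cases it may hold less often.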